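`[H]/N=[CH:1]\[C:8](=C)[N:2](N)[NH2:9]`

In the drawing, a methylene end sits on C8 by a double bond, C1 next to it carries a double bond to a nitrogen with one hydrogen, and N2 carries two amino groups, one of them N9: `[H]/N=[CH:1]\[C:8](=C)[N:2](N)[NH2:9]>>C=[C:8]=[N:2]N.[H]/N=[CH:1]\[NH2:9]`. This step is classed by the bonds that change in it: a carbon-nitrogen bond forms, a carbon-carbon bond breaks, a nitrogen-nitrogen bond breaks and a carbon-nitrogen single bond becomes a double bond; the other members are steps that start from one molecule, taken from a public data set and computed anew, that share this pattern. The class takes in which changing bonds share an atom and leaves out all else in a structure; in size the members go up to 9 non-hydrogen atoms.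

The reactant is one open-chain molecule. C1 bears one hydrogen and is singly bonded to C8. C8 has three neighbours: C1, N2 and the methylene carbon. N2 also has three neighbours, all joined by single bonds: C8, N9 and the second, unlabelled amino nitrogen. N9 bears two hydrogens, and its one bond to a heavy atom runs to N2.

In this step C8-C1 breaks and N2-N9 breaks, while the new bond N9-C1 forms and N2-C8 rises to a double bond. At the saddle point the reacting atoms C1, C8, N2 and N9 form a ring of four atoms. Two molecules come out of the step. One is `C=[C:8]=[N:2]N`, in which C8 now bears a double bond on each side, to the methylene carbon and to N2, and N2 bears the unlabelled amino group. The other is `[H]/N=[CH:1]\[NH2:9]`, in which C1 now bears the amino group of N9 beside its double bond to nitrogen.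

In this class one molecule passes through the saddle point; level, geometries and harmonic frequencies: B3LYP-D3(BJ)/def2-SVP, gas phase; both barriers count from the minimum at the reactant end of the path. No vibration is ever at rest; what all of them keep at absolute zero is the zero-point energy, and its change enters the barrier. -2.9 kcal/mol: that is the correction of this step, whose barrier is 64.0 kcal/mol in electronic energy and 61.1 kcal/mol with zero-point energy. 55 steps counted for the class: a median correction of -3.0 kcal/mol, four in five between -3.9 kcal/mol and -1.9 kcal/mol; this step's correction lies inside that range. With 3.0 kcal/mol taken off, the electronic barrier met the barrier with zero-point energy within 1.1 kcal/mol in at least four of five counted steps; the same serves for a further step of the class. Applied here the rule yields 61.0 kcal/mol, the calculation 61.1 kcal/mol; that leaves 0.1 kcal/mol, which is inside the margin.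

How often such an estimate holds was counted on some computed cases of the class; for further cases it may hold less often.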